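What sits at the atoms that react? The diazo compound `COC(=O)[CH:7]=[N+:3]=[N-:1]` carries a methyl ester group on C7, and C7 also holds one hydrogen. The imine `N#CC[N:2]=[CH2:9]` carries a cyanomethyl group on N2, and C9 is a methylene end with two hydrogens. The product as drawn is `COC(=O)[C@@H:7]1[N:3]=[N:1][N:2](CC#N)[CH2:9]1`.

The step drawn here, read from left to right, is a 1,3-dipolar cycloaddition of a diazo compound to an imine.

Which bonds are new on the product side? Two bonds form: C7-C9 joins the diazo carbon to the imine methylene, and N1-N2 joins the end nitrogen of the diazo unit to the imine nitrogen.

Which bonds are gone? No pair of bonded atoms parts. C7-N3 drops to a single bond, and C9-N2 drops to a single bond.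

What does the product consist of? It is a five-membered ring of two carbons and three nitrogens, in the order C7, N3, N1, N2, C9, and its one double bond joins N3 and N1.

What has become of the charges and substituents? The formal plus on N3 and the formal minus on N1 are absent from the product. N2 bears the cyanomethyl group in the ring, and C7 bears hydrogen and the ester group, with its configuration drawn as one defined stereocentre.

By reaction energy is meant the difference between the separate, relaxed molecules of the two sides; both levels are run on one set of geometries, from B3LYP-D3(BJ)/def2-SVP; all energies are electronic energies in the gas phase.

From B3LYP/def2-SVP to B3LYP-D3(BJ)/def2-SVP this step's reaction energy goes from -15.7 kcal/mol to -21.1 kcal/mol; that is a shift of -5.4 kcal/mol.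

Among the 68 steps counted for this class, the median shift is -7.8 kcal/mol and eight of ten fall between -9.2 kcal/mol and -6.0 kcal/mol; this step, one of those counted, lies over that span.

For a further step of this class, take 7.8 kcal/mol off its reaction energy at B3LYP/def2-SVP to estimate the one at B3LYP-D3(BJ)/def2-SVP; the margin is 1.8 kcal/mol (how far the span above reaches from its median); such a margin covers the move from one level to the other and says nothing of the error left at the second.

For this step the rule yields -15.7 kcal/mol less 7.8 kcal/mol, that is -23.5 kcal/mol; the value computed at B3LYP-D3(BJ)/def2-SVP is -21.1 kcal/mol; the difference, 2.4 kcal/mol, is outside the margin.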